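Look at the two alkenes on the board, `C[C:7](C)=[CH:4]CC#N` and `CCO[CH:4]=[C:7](C)C`. Each has two methyl groups on one alkene carbon, C7, and one hydrogen plus one group on the other, C4. In the cyanomethyl member that group is attached through a methylene carbon. In the ethoxy member it is attached through oxygen. What do they react with? In both cases with `C#[N+][NH-]`. Here is the cyanomethyl reaction with its labels: `[CH:6]#[N+:5][NH-:3].C[C:7](C)=[CH:4]CC#N>>C[C:7]1(C)[NH:3][N:5]=[CH:6][C@@H:4]1CC#N`. And here is the ethoxy one: `[CH:6]#[N+:5][NH-:3].CCO[CH:4]=[C:7](C)C>>CCO[C@@H:4]1[CH:6]=[N:5][NH:3][C:7]1(C)C`. Which bonds must form? C6-C4 forms and N3-C7 forms, and a ring of five atoms closes through C4, C6, N5, N3 and C7. You can also read off the drawing that C4-C7 drops to a single bond and that N5-C6 drops from a triple to a double bond. Where, then, does the change sit? On C4, an atom that gains a bond. C7 and its two methyl groups stay as they are.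

What would you expect from the structures alone? The forecaster reasoned that the cyanomethyl group would withdraw inductively and would lower the alkene's filled orbital slightly. It argued that the ethoxy oxygen would donate its lone pair and would raise that orbital strongly. That should narrow the gap to the empty orbital of the other molecule. The forecaster judged that joining C6 to the oxygen-bearing carbon would be a mismatch and would blunt part of the gain. It concluded that the narrowed gap would still outweigh this mismatch. The forecaster expected the ethoxy member to have the lower barrier, and it guessed a figure for the gap.

Unless the sentence names something else, read every energy as electronic energy at ωB97M-V/def2-TZVP on geometries from B3LYP-D3(BJ)/def2-SVP in the gas phase and every barrier as measured from the separated molecules. The blind forecast that the ethoxy member would have the lower barrier does not hold: the barrier in electronic energy above the separated molecules at ωB97M-V/def2-TZVP//B3LYP-D3(BJ)/def2-SVP in the gas phase for the cyanomethyl member, 8.5 kcal/mol, is lower than that for the ethoxy member, 12.6 kcal/mol. As for the margin, the blind forecast of 2.0 kcal/mol for the gap by which the ethoxy member would lie below the other, both barriers taken in electronic energy above the separated molecules at ωB97M-V/def2-TZVP//B3LYP-D3(BJ)/def2-SVP in the gas phase, came out 6.1 kcal/mol too large.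

What does the group on C4 do to the barrier, then? In the calculation, the barrier in electronic energy above the separated molecules at ωB97M-V/def2-TZVP//B3LYP-D3(BJ)/def2-SVP in the gas phase of the ethoxy member lies 4.1 kcal/mol above that of the cyanomethyl member.

Now turn to the transition states, and take one convention with you: bond orders are Wiberg bond orders in the IAO basis, at B3LYP-D3(BJ)/def2-SVP. Which bonds do you ask about? C6-C4 reaches the carbon that carries the change, and N3-C7 reaches the carbon with the two methyl groups. Take the ethoxy member, with oxygen on C4: C6-C4 and N3-C7 are about equally far along at the transition state of the ethoxy member. Now set the two members side by side: the two members are about the same in the mean share of their change in bond order that the two forming bonds have made, the share of its change in bond order that C6-C4 has made, the share of its change in bond order that N3-C7 has made and the synchronicity, all at the transition state. Where on the path do these saddle points stand? The transition state is early in both members.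

Where does the step end? The reaction energy in electronic energy between the separate, relaxed molecules of the two sides at ωB97M-V/def2-TZVP//B3LYP-D3(BJ)/def2-SVP in the gas phase for the ethoxy member, -65.9 kcal/mol, is higher than that for the cyanomethyl member, -68.9 kcal/mol.

How far does the gap hang on the method? The barrier in electronic energy above the separated molecules at B3LYP-D3(BJ)/def2-SVP in the gas phase for the ethoxy member, 8.6 kcal/mol, is higher than that for the cyanomethyl member, 4.7 kcal/mol.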